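`C1CC1[N+:7](=[CH2:4])[O-:5].C[C:6](C)=[CH:2][N+](=O)[O-]`

Notes to self on this series: one reaction, five members.

Start with what sits on the reacting atoms. The dipole `C1CC1[N+:7](=[CH2:4])[O-:5]` stays the same throughout: C4 is a methylene end, N7 in the middle carries a cyclopropyl ring and a formal plus charge, and O5 is the oxygen end with a formal minus charge. The alkene partner has two methyl groups on C6, and C2 holds one hydrogen and the group that varies. For the nitro member that partner is `C[C:6](C)=[CH:2][N+](=O)[O-]`, and the whole step as drawn is `C1CC1[N+:7](=[CH2:4])[O-:5].C[C:6](C)=[CH:2][N+](=O)[O-]>>C[C:6]1(C)[O:5][N:7](C2CC2)[CH2:4][C@@H:2]1[N+](=O)[O-]`.

Every member does the same bond work. C4-C2 forms and O5-C6 forms, one new bond at each end of the dipole, and the reacting atoms make a ring of five atoms at the transition state. C2-C6 drops to a single bond, and C4-N7 drops to a single bond. The product is a five-membered ring with oxygen bonded to nitrogen, the two methyl groups on the carbon next to that oxygen, and the varied group on the carbon next to the ring methylene.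

The variation sits directly on C2, a reacting carbon and the partner of C4 in the new carbon-carbon bond. Sort the groups by the atom that ties them to C2. Three attach through carbon: the cyanomethyl member `C[C:6](C)=[CH:2]CC#N`, the trifluoromethyl member `C[C:6](C)=[CH:2]C(F)(F)F` and the trifluoroacetyl member `C[C:6](C)=[CH:2]C(=O)C(F)(F)F`. The cyanomethyl group puts a methylene between C2 and the cyano group, and the trifluoroacetyl group puts its carbonyl carbon on C2. The nitro member attaches through nitrogen, and the trifluoromethoxy member `CC(C)=COC(F)(F)F` through oxygen.

Open questions: how high is the barrier in each member, and which other quantity changes from member to member along with it? The reaction energy? How evenly the bonds change? The length of either new bond at the transition state?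

For the energies, the setting, unless another is named: electronic energy, ωB97M-V/def2-TZVP//B3LYP-D3(BJ)/def2-SVP, the gas phase, with a barrier measured from the separated molecules. Barriers next: in rising order of the barrier in electronic energy above the separated molecules at ωB97M-V/def2-TZVP//B3LYP-D3(BJ)/def2-SVP in the gas phase: the trifluoroacetyl member, 6.0 kcal/mol; the nitro member, 8.0 kcal/mol; the trifluoromethyl member, 10.0 kcal/mol; the cyanomethyl member, 11.6 kcal/mol; the trifluoromethoxy member, 16.3 kcal/mol. The series covers a range of 10.3 kcal/mol between the lowest and the highest value of the barrier in electronic energy above the separated molecules at ωB97M-V/def2-TZVP//B3LYP-D3(BJ)/def2-SVP in the gas phase in the series.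

One quantity at a time. For the overall step, in rising order of the reaction energy in electronic energy between the separate, relaxed molecules of the two sides at ωB97M-V/def2-TZVP//B3LYP-D3(BJ)/def2-SVP in the gas phase: the cyanomethyl member, -37.9 kcal/mol; the trifluoromethyl member, -36.8 kcal/mol, and the trifluoromethoxy member, -36.5 kcal/mol, and the nitro member, -36.3 kcal/mol, about the same; the trifluoroacetyl member, -33.6 kcal/mol. Does the reaction energy go along with the barrier here?

Among the five members, in six of the seven pairs that differ in both, the lower barrier in electronic energy above the separated molecules at ωB97M-V/def2-TZVP//B3LYP-D3(BJ)/def2-SVP in the gas phase goes with the higher reaction energy between the separate, relaxed molecules of the two sides, in the other one with the lower; in three further pairs the barrier differs though the reaction energy does not.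

Now the transition states. Bond orders are Wiberg bond orders in the IAO basis, at B3LYP-D3(BJ)/def2-SVP. How evenly do the two new bonds change, and is one further along? At the transition state of the trifluoroacetyl member, O5-C6 is further along than C4-C2, with a synchronicity of 0.81 at the transition state of the trifluoroacetyl member. Alongside that, at the transition state of the nitro member, O5-C6 and C4-C2 are about equally far along, with a synchronicity of 0.94 at the transition state of the nitro member. The remaining three carry a synchronicity of 0.94 at the transition state of the trifluoromethyl member, a synchronicity of 0.92 at the transition state of the trifluoromethoxy member and a synchronicity of 0.86 at the transition state of the cyanomethyl member.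

And where on the path do they stand? On average the two forming bonds stand at 45% of their change in bond order at the transition state of the trifluoroacetyl member, and on average the two forming bonds stand at 38% of their change in bond order at the transition state of the trifluoromethoxy member. In the calculation, the transition state of the trifluoromethoxy member is early, and the transition state of the trifluoroacetyl member is central.

On to the distances. For the new carbon-carbon bond, the optimised structures run in rising order of the length of C4-C2 at the transition state: the cyanomethyl member, 2.09 Å; the trifluoromethyl member, 2.13 Å, and the nitro member, 2.15 Å, and the trifluoromethoxy member, 2.15 Å, about the same; the trifluoroacetyl member, 2.19 Å. Does this distance go along with the barrier?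

Among the five members, in six of the seven pairs that differ in both, the lower barrier in electronic energy above the separated molecules at ωB97M-V/def2-TZVP//B3LYP-D3(BJ)/def2-SVP in the gas phase goes with the longer C4-C2 distance at the transition state, in the other one with the shorter; in three further pairs the barrier differs though that distance does not.

The other new bond is O5-C6. The optimised structures have O5-C6 at 1.87 Å at the transition state of the trifluoroacetyl member, O5-C6 at 1.99 Å at the transition state of the nitro member and O5-C6 at 2.10 Å at the transition state of the trifluoromethyl member. The remaining pair have O5-C6 at 2.13 Å at the transition state of the trifluoromethoxy member and O5-C6 at 2.16 Å at the transition state of the cyanomethyl member. Does this distance go along with the barrier?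

Among the five members, in every pair that differs in both, the lower barrier in electronic energy above the separated molecules at ωB97M-V/def2-TZVP//B3LYP-D3(BJ)/def2-SVP in the gas phase goes with the shorter O5-C6 distance at the transition state; in two further pairs the barrier differs though that distance does not.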